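The ring of reacting atoms at the saddle point has five members, and this is the reaction that builds it: `CC(=O)[C:6]#[N+:3][N-:5]C.N#C[C:2](C#N)=[CH2:4]>>CC(=O)[C:6]1=[N:3][N:5](C)[C:2](C#N)(C#N)[CH2:4]1`. On the left stands `C[N-:5][N+:3]#[C:6]C(C)=O`, a nitrile imine, and beside it the alkene `[CH2:4]=[C:2](C#N)C#N`. In the nitrile imine the chain runs from the acetyl group through C6 to N3 and on to N5, which carries a methyl group. As drawn, C6 is tied to N3 by a triple bond, N3 bears a formal plus charge and N5 a formal minus charge. That gives a chain of three atoms with a carbon at one end and a nitrogen at the other. The alkene has C4 as a methylene end and C2 as the carbon that holds two cyano groups.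

Now lay the two reactants side by side. Each end of the three-atom chain has to reach one carbon of the double bond. The labels pair them this way: C6 meets the methylene end C4, and N5 meets C2. Two bonds form, C6-C4 and N5-C2. Meanwhile C4-C2 drops to a single bond and C6-N3 drops to a double bond. N5-N3 stands as a single line on both sides of the arrow.

The product is `CC(=O)[C:6]1=[N:3][N:5](C)[C:2](C#N)(C#N)[CH2:4]1`, a five-membered ring with its two nitrogens next to each other. No atom leaves: the acetyl group stays on C6, the methyl group stays on N5, and both cyano groups stay on C2. C2 is now bonded to N5, C4 and its two cyano groups, and the formal charges of N3 and N5 are gone. C4 sits in the ring between C2 and C6.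

How high is the pass on the way to this ring?

Energies are electronic, at B3LYP-D3(BJ)/def2-SVP; the barrier is counted from the complex of the two partners; each number in a solvent rests on single points at the gas-phase geometries and is set against the gas phase; 0.5 kcal/mol or less counts as about the same. The calculation gives this step a barrier of 1.5 kcal/mol in the gas phase. In acetonitrile the conductor-like model lowers the barrier by 1.2 kcal/mol and SMD lowers it by 1.2 kcal/mol. In toluene the conductor-like model lowers the barrier by 0.6 kcal/mol and SMD lowers it by 0.3 kcal/mol: the second counts as about the same as in the gas phase. In the conductor-like model the barrier comes out 0.6 kcal/mol lower in acetonitrile than in toluene. Charges are IAO charges. The labelled atoms are C6, N3 and N5 of the three-atom chain and C4 and C2 of the alkene, and at them C6-C4 and N5-C2 form, C6-N3 drops to a double bond and C4-C2 drops to a single bond. At the transition state the labelled atoms bear about as much charge, signs aside, as at the reactant end of the path. Of every 100 steps computed alike whose labelled atoms bear about as much charge, signs aside, at the transition state, acetonitrile in the conductor-like model lowers the barrier in 48, leaves it about the same in 35 and raises it in 17: this step is one of the 48 with the lower barrier; in SMD acetonitrile lowers this step's barrier.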